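How much of the new ring bond has to exist at the top of the climb? Here is the step as drawn: `COc1cccc(/[N:2]=[C:4](\C)[N-:9][N+:3]#[C:5]C)c1>>COc1cccc(-[n:2]2[c:5](C)[n:3][n:9][c:4]2C)c1`.

The step drawn here, read from left to right, is a ring closure of an N-imidoyl nitrile imine to a 4H-1,2,4-triazole.

Read the open chain from the aryl end. N2 carries an aryl ring with a methoxy group meta to the nitrogen, and it is doubly bonded to C4. C4 bears a methyl group and is singly bonded to N9. N9 holds the formal minus charge and N3 the formal plus, and N3 is triply bonded to C5, which bears the second methyl group. C5 is joined to N2, so a ring of five atoms closes: N2, C4, N9, N3, C5. That is the one new bond on the drawing, and no bond breaks. The other bonds of the chain end up as ring bonds of the product. So the questions are plain. How far apart are the two closing atoms at the top? How far have the neighbouring bonds moved by then? Has charge passed between N2 and C5?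

Start with the distance. The calculation places C5-N2 at 2.48 Å at the transition state, and the finished ring has C5-N2 at 1.38 Å at the product end of the path.

Distance is one measure, and bond order is another. Bond orders are Wiberg bond orders in the IAO basis and charges are IAO charges, at B3LYP-D3(BJ)/def2-SVP. C5-N2 stands at 10% of its change in bond order at the transition state, with a C5-N2 bond order of 0.17. What about the three bonds along the chain? The same structure has a C5-N3 bond order of 2.29, an N9-C4 bond order of 1.20 and a C4-N2 bond order of 1.64.

Now the charge on the two closing atoms. C5 begins with a charge of 0.09 e on C5 at the reactant end of the path, and N2 begins with a charge of -0.36 e on N2. The same two atoms then carry a charge of 0.15 e on C5 at the transition state and a charge of -0.35 e on N2.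

Where on the path does all this lie? The transition state is early, and the path has a single stage.

That leaves the height of the climb and the place where the step ends. What follows is electronic energy at ωB97M-V/def2-TZVP on geometries from B3LYP-D3(BJ)/def2-SVP in the gas phase wherever nothing else is named, with each barrier counted from the minimum at the reactant end of the path. The climb comes out as a 3.8 kcal/mol barrier in electronic energy above the minimum at the reactant end of the path at ωB97M-V/def2-TZVP//B3LYP-D3(BJ)/def2-SVP in the gas phase. The closed ring then stands at a reaction energy of -59.4 kcal/mol in electronic energy between the minima at the two ends of the path at ωB97M-V/def2-TZVP//B3LYP-D3(BJ)/def2-SVP in the gas phase.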